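Let us put the step on the board: `c1(cc2sc(N(C)C(=O)c3[c:6]c(OC[CH:9]=[CH2:4])c(F)cc3)nc2cc1)O>>c1(cc2sc(N(C)C(c3ccc(c4OC[C@@H:9]([CH2:4])[c:6]43)F)=O)nc2cc1)O`. We read the groups around the reacting atoms. C6 is the ring carbon that bears the radical. It sits between the ring carbon with the amide carbonyl group and the ring carbon with the allyl ether oxygen. C9 is the inner alkene carbon of that allyl group, and C4 is its methylene end. The fluorine stands on the ring carbon next to the one with the oxygen. We need one new bond, C9-C6, and C4-C9 becomes single. In the product the radical sits on C4. As drawn, the step is a closure of a five-membered ring by an aryl radical on an allyl group.

What would we say from the structures alone? The forecaster reasoned that an aryl sigma radical is among the most reactive carbon radicals. It reasoned that nothing stabilising has to be lost on reaction. The forecaster expected the ether tether to let the alkene reach the radical orbital. The amide carbonyl group might raise the barrier slightly, and the ring closure should add a little more. The forecaster reasoned that a strong new sigma bond costs only a pi bond, so the transition state should be early and the forming bond should be long.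

Now the geometry. The reactant shows C4-C9 measuring 1.32 Å in the path's first minimum. The optimised transition state has a C9-C6 distance of 2.38 Å in the transition state, beside C4-C9 at 1.34 Å at the transition state. The guess of 2.32 Å for C9-C6 was 0.06 Å too short. The product has C9-C6 at 1.52 Å at the path's end and C4-C9 measuring 1.49 Å at the product end of the path.

How high is the climb? Barriers start from the minimum at the start of the path, as gas-phase electronic energy. Both geometries and energies come from OrbMol v2, which is a neural network potential. For this step the calculation returns a barrier of 2.3 kcal/mol. The blind guess of 5.5 kcal/mol for the barrier came out 3.2 kcal/mol too high. The overall step comes with a reaction energy of -35.9 kcal/mol, from start to end of the path. The path was followed from one starting conformer. The potential was fitted to ωB97M-V in def2-TZVPD.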